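`O=[N+]([O-])c1cccc([N:6]=[N+:5]=[N-:2])c1.N#CC[CH:7]=[CH2:8]`

Two bonds have to be made here: N6-C8 and N2-C7. Alongside them, N6-N5 drops to a single bond, and so does C8-C7. The reaction as drawn is `O=[N+]([O-])c1cccc([N:6]=[N+:5]=[N-:2])c1.N#CC[CH:7]=[CH2:8]>>N#CC[C@@H:7]1[N:2]=[N:5][N:6](c2cccc([N+](=O)[O-])c2)[CH2:8]1`.

On the left stand two molecules. The azide `[N-:2]=[N+:5]=[N:6]c1cccc([N+](=O)[O-])c1` is a chain of three nitrogens, N6, N5 and N2, joined to a benzene ring through N6. That ring also carries a nitro group, meta to N6. N5 bears a formal positive charge and N2 a formal negative one. The alkene `[CH2:8]=[CH:7]CC#N` has its double bond between C7 and C8: C8 is a methylene end, and C7 bears a methylene group that leads on to the cyano group.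

On the right stands one molecule. It is drawn with a ring of five atoms. Going round that ring from C7, one meets N2, N5, N6 and C8, and then C7 again. The nitrophenyl group stays on N6, and the cyanomethyl chain stays on C7, which is now a stereocentre. The formal charges on N5 and N2 are gone. N2 is bonded to C7, and N6 to C8, the methylene end.

The step drawn here, read from left to right, is a 1,3-dipolar cycloaddition of an azide to an alkene.

The atoms to watch along the path are the two pairs that end up bonded, N6 with C8 and N2 with C7. Energies are given in electronic energy at B3LYP-D3(BJ)/def2-SVP in the gas phase and a barrier is counted from the complex of the two partners, unless something else is named. The bond orders are of Wiberg's kind, in the IAO basis and the charges are IAO charges. Take N6-C8 and N2-C7 in turn: at 2% of the stretch of the path in which the bonds change, the electronic energy at B3LYP-D3(BJ)/def2-SVP in the gas phase is 9.4 kcal/mol above the complex of the two partners, with N6-C8 at 2.52 Å (bond order 0.06), N2-C7 at 2.61 Å (0.05).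

Where does the transition state lie? The transition state comes at 45% of the stretch of the path in which the bonds change. Judged by how far the bond changes have come at the transition state, 36% on average (under 40% early, over 60% late), the transition state is early; the per cent of the stretch says where it lies on the way, which is another measure.

How high does it stand? The calculation gives a barrier of 19.3 kcal/mol at B3LYP-D3(BJ)/def2-SVP in the gas phase, in electronic energy, above the complex of the two partners, and beside it stands a barrier of 23.4 kcal/mol at ωB97M-V/def2-TZVP//B3LYP-D3(BJ)/def2-SVP in the gas phase, in electronic energy, above the complex of the two partners.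

What do N6-C8 and N2-C7 look like at that saddle point? At 45% of the stretch of the path in which the bonds change, the electronic energy at B3LYP-D3(BJ)/def2-SVP in the gas phase is 19.3 kcal/mol above the complex of the two partners, with N6-C8 at 2.13 Å (bond order 0.34), N2-C7 at 2.13 Å (0.36).

The path runs in one stage. Look once more at the atom pairs N6 with C8 and N2 with C7: at 73% of the stretch of the path in which the bonds change, the electronic energy at B3LYP-D3(BJ)/def2-SVP in the gas phase is 8.6 kcal/mol above the complex of the two partners, with N6-C8 at 1.84 Å (bond order 0.69), N2-C7 at 1.82 Å (0.74).

At 73% of that stretch the path is not yet at its end: the energy there lies 30.7 kcal/mol above the minimum at the product end of the path. The calculation puts the whole step at a reaction energy of -22.1 kcal/mol at B3LYP-D3(BJ)/def2-SVP in the gas phase, in electronic energy, between the minima at the two ends of the path.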